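Here is my step, `C[SiH:5](C)[C@H:1]1[CH:2]=[CH:7][CH:3]=[C:6]1c1ccccc1F>>C[SiH:5](C)[C@@:6]1(c2ccccc2F)[CH:1]=[CH:2][CH:7]=[CH:3]1`: how high is its barrier, and what does its transition state look like?

The forecaster thought that silicon would be a good atom to move because a large, polarizable atom could bridge two carbons at once. Let us go through the drawing slowly before we take that any further.

The ring has five carbons: C1, C2, C7, C3 and C6. In the reactant, C1 carries a hydrogen and the silyl group. The silicon of that group, Si5, holds two methyl groups and a hydrogen of its own. C6 is joined directly to C1 and carries the fluorophenyl group. The drawn double bonds of the reactant are C7-C2 and C6-C3, while C1-C2 and C3-C7 are drawn single. Across the arrow, Si5-C1 breaks and Si5-C6 forms. C1-C2 rises to a double bond, and C3-C7 rises to a double bond. C7-C2 drops to a single bond, and C6-C3 drops to a single bond. The fluorophenyl group stays on C6 throughout, and C1 keeps its hydrogen.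

As drawn, from left to right, this step is a [1,5]-sigmatropic shift of a silyl group around a cyclopentadiene ring.

From these structures the forecaster reasoned that even a bare ring would need some climb. It reasoned that C6 would become a quaternary carbon, with the silyl group wedged against the fluorinated ring. It thought that the aryl ring would be conjugated with the diene in the reactant and pulled out of conjugation in the product. The forecaster concluded that the product would be less stable than the reactant. The forecaster judged that both effects would raise the barrier.

For the transition state, the forecaster pictured silicon bridging C1 and C6 nearly symmetrically. It expected both partial bonds to be stretched beyond a normal silicon-carbon single bond. It reasoned that the forming bond to C6 would be slightly longer than the breaking bond to C1. The forecaster concluded that the geometry would stay close to the midpoint, which would make the position central.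

Now we can turn to the calculation, and we begin with the geometry.

Take the bond that breaks: the calculation has an Si5-C1 distance of 1.93 Å at the reactant end of the path and an Si5-C1 distance of 2.27 Å at the transition state. The forecast of 2.33 Å for Si5-C1 was 0.06 Å too long, which counts as a hit.

The bond that forms is framed by an Si5-C6 distance of 1.97 Å at the product end of the path and an Si5-C6 distance of 2.19 Å at the transition state. On this second distance, the forecast of 2.40 Å for Si5-C6 was 0.21 Å too long. The guess that the forming bond would be slightly longer than the breaking bond did not hold: at the transition state, Si5-C6 is shorter than Si5-C1.

The next question is how far each bond has travelled on its way from one structure to the other. Charges are IAO charges and bond orders are Wiberg bond orders in the IAO basis, at B3LYP-D3(BJ)/def2-SVP.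

At the transition state, silicon's bonds show an Si5-C6 bond order of 0.42 at the transition state and an Si5-C1 bond order of 0.32. Around the ring, the same structure has a C1-C2 bond order of 1.43 and a C3-C7 bond order of 1.52. Beside them stand a C6-C3 bond order of 1.25 and a C7-C2 bond order of 1.37.

Expressed as progress, Si5-C6 stands at 58% of its change in bond order, and Si5-C1 stands at 60% of its change in bond order. On average the two forming and breaking bonds stand at 59% of their change in bond order. That brings us to the look of the transition state: the blind forecast that the transition state would be central holds: this is a central transition state.

At the transition state, Si5-C1 and Si5-C6 are about equally far along, with a synchronicity of 0.98 at the transition state. Over the whole path, along the path Si5-C1 and Si5-C6 change together, and along the path the bonds change in one stage.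

The charges are the next thing to look at, atom by atom. The ring carbon that silicon leaves has a charge of -0.36 e on C1 at the reactant end of the path and a charge of -0.22 e on C1 at the transition state. The ring carbon that receives it has a charge of -0.01 e on C6 at the reactant end of the path and a charge of -0.11 e on C6 at the transition state. Silicon itself shows a charge of 0.97 e on Si5 at the reactant end of the path and a charge of 0.99 e on Si5 at the transition state.

Last comes your first question, the energy. The level is M06-2X/def2-TZVP//B3LYP-D3(BJ)/def2-SVP in the gas phase and the energies are given in electronic energy, unless something else is named; a barrier is counted from the minimum at the reactant end of the path.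

For the step as a whole, the computed result is a reaction energy in electronic energy between the minima at the two ends of the path at M06-2X/def2-TZVP//B3LYP-D3(BJ)/def2-SVP in the gas phase that comes to 6.1 kcal/mol.

For the climb itself, the calculation arrives at a barrier of 14.2 kcal/mol in electronic energy above the minimum at the reactant end of the path at M06-2X/def2-TZVP//B3LYP-D3(BJ)/def2-SVP in the gas phase.

The blind forecast of 20.0 kcal/mol for the barrier in electronic energy above the minimum at the reactant end of the path at M06-2X/def2-TZVP//B3LYP-D3(BJ)/def2-SVP in the gas phase was 5.8 kcal/mol too high.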